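The bonds that have to change in `C[C@H:5]1[O:9][CH:4]=[C:3]1F>>C/[CH:5]=[C:3](\F)[CH:4]=[O:9]`: O9-C5 has to break, O9-C4 rises to a double bond, C3-C5 rises to a double bond and C4-C3 drops to a single bond. No bond forms between atoms that start apart. The reactant `C[C@H:5]1[O:9][CH:4]=[C:3]1F` is a four-membered ring of O9, C4, C3 and C5, with the methyl group on C5 and the fluorine on C3. The ring opens at O9-C5, so the chain of the product `C/[CH:5]=[C:3](\F)[CH:4]=[O:9]` runs C5, C3, C4, O9, and C4 and O9 make up a carbonyl group.

As drawn, from left to right, this step is a four-electron ring opening of a 2H-oxete.

The saddle point and the minima on both sides were optimised at B3LYP-D3(BJ)/def2-SVP; every other level here is a single point on those structures. Open questions for later me: how far does the barrier differ from level to level, and which way? What does a change of basis set do where the functional stays? How far does the reaction energy differ?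

Energies are given in electronic energy at B3LYP-D3(BJ)/def2-SVP in the gas phase, unless something else is named, and a barrier is counted from the reactant at its lowest located minimum.

Shifts first, barriers after. I take the levels in the order of their names, one functional after another, and for the pair that shares a functional, one basis set after the other. For the opening entry, set against B3LYP-D3(BJ)/def2-SVP, M06-2X/6-31G(d)//B3LYP-D3(BJ)/def2-SVP raises the barrier, counted from the reactant at its lowest located minimum, by 6.7 kcal/mol, both in electronic energy in the gas phase. Next on my list, set against B3LYP-D3(BJ)/def2-SVP, PBE0-D3(BJ)/def2-TZVP//B3LYP-D3(BJ)/def2-SVP raises the barrier, counted from the reactant at its lowest located minimum, by 2.4 kcal/mol, both in electronic energy in the gas phase. Third, set against B3LYP-D3(BJ)/def2-SVP, ωB97M-V/def2-TZVP//B3LYP-D3(BJ)/def2-SVP raises the barrier, counted from the reactant at its lowest located minimum, by 3.2 kcal/mol, both in electronic energy in the gas phase. Now the pair that shares a functional, starting with the basis set the geometries used: set against B3LYP-D3(BJ)/def2-SVP, ωB97X-D/def2-SVP//B3LYP-D3(BJ)/def2-SVP raises the barrier, counted from the reactant at its lowest located minimum, by 4.8 kcal/mol, both in electronic energy in the gas phase. For its partner on the other basis set, set against B3LYP-D3(BJ)/def2-SVP, ωB97X-D/def2-TZVP//B3LYP-D3(BJ)/def2-SVP raises the barrier, counted from the reactant at its lowest located minimum, by 3.4 kcal/mol, both in electronic energy in the gas phase.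

What do the barriers themselves come to? Taking the geometry's own level and then the order used above, the barrier in electronic energy above the reactant at its lowest located minimum in the gas phase, always with the saddle point and the minima on both sides as optimised at B3LYP-D3(BJ)/def2-SVP, comes to 24.2 kcal/mol at B3LYP-D3(BJ)/def2-SVP, 30.9 kcal/mol at M06-2X/6-31G(d), 26.6 kcal/mol at PBE0-D3(BJ)/def2-TZVP, 27.4 kcal/mol at ωB97M-V/def2-TZVP, 29.0 kcal/mol at ωB97X-D/def2-SVP and 27.6 kcal/mol at ωB97X-D/def2-TZVP.

The last question is the other end of the step, the product set against the reactant. The calculation gives a -34.2 kcal/mol reaction energy in electronic energy between the separate, relaxed molecules of the two sides at B3LYP-D3(BJ)/def2-SVP in the gas phase. Keeping the order, the next entry is a -30.0 kcal/mol reaction energy in electronic energy between the separate, relaxed molecules of the two sides at M06-2X/6-31G(d)//B3LYP-D3(BJ)/def2-SVP in the gas phase. Then comes a -29.3 kcal/mol reaction energy in electronic energy between the separate, relaxed molecules of the two sides at PBE0-D3(BJ)/def2-TZVP//B3LYP-D3(BJ)/def2-SVP in the gas phase. After it stands a -30.4 kcal/mol reaction energy in electronic energy between the separate, relaxed molecules of the two sides at ωB97M-V/def2-TZVP//B3LYP-D3(BJ)/def2-SVP in the gas phase. For the pair that shares a functional, one entry is a -30.6 kcal/mol reaction energy in electronic energy between the separate, relaxed molecules of the two sides at ωB97X-D/def2-SVP//B3LYP-D3(BJ)/def2-SVP in the gas phase, and its partner is a -30.7 kcal/mol reaction energy in electronic energy between the separate, relaxed molecules of the two sides at ωB97X-D/def2-TZVP//B3LYP-D3(BJ)/def2-SVP in the gas phase.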